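`C[C:8]1=[C:10](c2cccc(C#N)c2)[O:2][C:1](=[O:6])[C:5]1=[O:4]`

I read the drawing before anything else. A methyl group is on C8, and a phenyl ring with a cyano group on it is on C10. C8 and C10 are joined by a double bond, and both are members of a ring of five atoms, which closes through O2, C1 and C5. O2 links C10 to C1. C1 is a carbonyl carbon with O6 as its oxygen, and C5 is a second carbonyl carbon with O4 as its oxygen. C1 and C5 are bonded directly to each other, so two carbonyl groups stand side by side in the ring. The methyl group is one atom away from C5, and the cyanophenyl group is one atom away from O2.

The reaction as drawn is `C[C:8]1=[C:10](c2cccc(C#N)c2)[O:2][C:1](=[O:6])[C:5]1=[O:4]>>C[C:8]([C:10](c1cccc(C#N)c1)=[O:2])=[C:5]=[O:4].[C-:1]#[O+:6]`.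

As drawn, from left to right, this step is a loss of carbon monoxide from a furan-2,3-dione to an alpha-oxoketene.

Comparing the two sides, two bonds break, O2-C1 and C1-C5, and no new bond forms between separate atoms. C1 leaves with O6 as carbon monoxide, `[C-]#[O+]`. What remains is the alpha-oxoketene `C[C:8](=[C:5]=[O:4])[C:10](=[O:2])c1cccc(C#N)c1`. In the drawing, C1-O6 rises to a triple bond, O2-C10 rises to a double bond, C5-C8 rises to a double bond and C8-C10 drops to a single bond. C5 is then the middle carbon of a ketene, bonded to C8 and O4, and O2 is the oxygen of a ketone at C10. The methyl group stays on C8 and the cyanophenyl group stays on C10.

Here is what one would expect from the structures alone. The forecaster reasoned that the two breaking bonds would behave differently. A bond such as C1-C5 between two electron-poor carbonyl carbons should be weak. The forecaster argued that O2-C1 would resist cleavage for longer, since lone-pair donation from O2 into the C1 carbonyl would give it partial double-bond character. The forecaster expected C1-C5 to change ahead of O2-C1 along the path. The forecaster reasoned that O2 could not hold a stable intermediate once C1 was loosened, so the path should run in one stage. The forecaster judged that the fragmentation would be uphill, so the transition state should be central, with both bonds stretched. The forecaster reasoned that the barrier would depend entirely on how well the fragments could stabilise the partly broken state, since no new bond would form. It thought that this step would need sustained heating, and it reasoned from that to a figure for the barrier.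

Now the path itself. By bond order is meant the Wiberg bond order in the IAO basis, by charge the IAO charge. Unless something else is named, an energy here is an electronic energy at B3LYP-D3(BJ)/def2-SVP in the gas phase, and a barrier is counted from the minimum at the reactant end of the path. The thing to watch is C1 and the two bonds that hold it in the ring, at each point by their lengths and bond orders. 50% into the stretch of the path in which the bonds change, the electronic energy at B3LYP-D3(BJ)/def2-SVP in the gas phase stands at 34.6 kcal/mol above the minimum at the reactant end of the path; O2-C1 is 2.11 Å long (bond order 0.22), C1-C5 is 2.10 Å long (0.35).

How high is the climb? The climb comes out as a barrier of 34.6 kcal/mol in electronic energy above the minimum at the reactant end of the path at B3LYP-D3(BJ)/def2-SVP in the gas phase, next to a barrier of 32.3 kcal/mol in electronic energy above the minimum at the reactant end of the path at ωB97M-V/def2-TZVP//B3LYP-D3(BJ)/def2-SVP in the gas phase. The blind forecast of 31.0 kcal/mol for the barrier in electronic energy above the minimum at the reactant end of the path at B3LYP-D3(BJ)/def2-SVP in the gas phase was 3.6 kcal/mol too low.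

Where does the top of the climb lie? The transition state lies at 53% of the stretch of the path in which the bonds change. The blind forecast that the transition state would be central does not hold: judged by how far the bond changes have come, the transition state is late.

Do the two bonds go together or one after the other? The forecast that C1-C5 would change before O2-C1 along the path does not hold: along the path C1-C5 lags behind O2-C1. O2-C1 is half changed at 26% of the stretch of the path in which the bonds change, and C1-C5 is half changed at 43% of that stretch. As for the shape of the path, the blind forecast that the path would run in one stage holds: the path has a single stage.

The same two bonds are worth one more look at the other edge of that stretch. 100% into the stretch of the path in which the bonds change, the electronic energy at B3LYP-D3(BJ)/def2-SVP in the gas phase stands at 30.1 kcal/mol above the minimum at the reactant end of the path; O2-C1 is 2.50 Å long (bond order 0.07), C1-C5 is 2.72 Å long (0.04). At 100% of that stretch the path is not yet at its end: the energy there lies 5.8 kcal/mol above the minimum at the product end of the path. The calculation closes with a reaction energy in electronic energy between the minima at the two ends of the path at B3LYP-D3(BJ)/def2-SVP in the gas phase that comes to 24.3 kcal/mol. B3LYP-D3(BJ)/def2-SVP puts this step's reaction energy too high: on the same geometries ωB97M-V/def2-TZVP gives +16.1 kcal/mol.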